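Look at the structures as drawn before you touch a number. Here is the reaction of the difluoromethyl member: `COC(=O)C[C:9]#[N+:3][S-:1].FC(F)[C:6]#[CH:7]>>COC(=O)C[c:9]1[n:3][s:1][c:6](C(F)F)[cH:7]1`. On the left stands `COC(=O)C[C:9]#[N+:3][S-:1]`, with C9, N3 and S1 in a row and the side chain with the ester group on C9. Its partner is `FC(F)[C:6]#[CH:7]`: C7 carries a hydrogen, and C6 carries the difluoromethyl group. Now make the one change. Put a 2-pyridyl ring on C6 in place of that group and you have `c1ccc([C:6]#[CH:7])nc1`, which ends as `COC(=O)C[c:9]1[cH:7][c:6](-c2ccccn2)[s:1][n:3]1`. Where does the change sit relative to the reacting atoms? Right on one of them. C9-C7 and S1-C6 form in this step, so the ring closes, and the group stands on C6, the carbon of the new bond to S1.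

What would you forecast from the structures alone? The forecaster reasoned that whatever built up at C6 in the transition state would have to be absorbed by the group on it. It reasoned that a 2-pyridyl ring would delocalize this over the whole ring through conjugation. The forecaster judged that the difluoromethyl group would withdraw only through sigma bonds and offer no such delocalization. It expected the 2-pyridyl member to have the lower barrier, and it put a figure on the gap.

The level is ωB97M-V/def2-TZVP//B3LYP-D3(BJ)/def2-SVP in the gas phase and the energies are given in electronic energy, unless something else is named; a barrier is counted from the separated molecules. The blind forecast that the 2-pyridyl member would have the lower barrier does not hold: the barrier in electronic energy above the separated molecules at ωB97M-V/def2-TZVP//B3LYP-D3(BJ)/def2-SVP in the gas phase for the 2-pyridyl member, 9.2 kcal/mol, is higher than that for the difluoromethyl member, 7.3 kcal/mol. Set side by side, the barrier in electronic energy above the separated molecules at ωB97M-V/def2-TZVP//B3LYP-D3(BJ)/def2-SVP in the gas phase of the difluoromethyl member lies 1.9 kcal/mol below that of the 2-pyridyl member. The blind forecast of 2.0 kcal/mol for the gap by which the 2-pyridyl member would lie below the other, both barriers taken in electronic energy above the separated molecules at ωB97M-V/def2-TZVP//B3LYP-D3(BJ)/def2-SVP in the gas phase, came out 3.9 kcal/mol too large.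

Now open up the two transition states. The charges are IAO charges and the bond orders are of Wiberg's kind, in the IAO basis, at B3LYP-D3(BJ)/def2-SVP. The transition state is early in both members. Which forming bond do you look at? Take S1-C6, on the carbon that bears the group, and then C9-C7. S1-C6 and C9-C7 are about equally far along at the transition state of the 2-pyridyl member, and at the transition state of the difluoromethyl member, C9-C7 and S1-C6 are about equally far along. What about the alkyne carbons and the way the two bonds share the work? The two members are about the same in the mean share of their change in bond order that the two forming bonds have made, the charge on C7, the charge on C6 and the synchronicity, all at the transition state.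

Where does each step end? The reaction energy in electronic energy between the separate, relaxed molecules of the two sides at ωB97M-V/def2-TZVP//B3LYP-D3(BJ)/def2-SVP in the gas phase for the 2-pyridyl member, -92.9 kcal/mol, and that for the difluoromethyl member, -92.3 kcal/mol, are about the same.

Two atoms remain, and both belong to the molecule that the members share. Take the carbon end: the charge on C9 at the transition state of the 2-pyridyl member, 0.07 e, is more negative than that at the transition state of the difluoromethyl member, 0.12 e. Then the sulfur end: the charge on S1 at the transition state of the difluoromethyl member, 0.03 e, is more negative than that at the transition state of the 2-pyridyl member, 0.08 e.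

And how does the barrier go with the charge on S1 in this pair?

In this pair the lower barrier in electronic energy above the separated molecules at ωB97M-V/def2-TZVP//B3LYP-D3(BJ)/def2-SVP in the gas phase goes with the less positive charge on S1 at the transition state.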